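The groups on and next to the reacting atoms can be read straight off the drawing: `CCC(=O)[N-:1][N+:5](C)=[CH2:7].N#CC[C:8]#[CH:3]>>CCC(=O)[N:1]1[N:5](C)[CH2:7][C:8](CC#N)=[CH:3]1`. The step drawn here, read from left to right, is a 1,3-dipolar cycloaddition of an azomethine imine to an alkyne. In `[CH2:7]=[N+:5](C)[N-:1]C(=O)CC`, N1 carries the formal negative charge and a propanoyl group, whose carbonyl carbon stands directly on N1. N1 is bonded to N5, which carries the formal positive charge and a methyl group, and N5 is double-bonded to C7, a methylene end with two hydrogens. The partner `[CH:3]#[C:8]CC#N` is a terminal alkyne: C3 carries one hydrogen, and C8 carries a cyanomethyl group, whose cyano group stands one carbon away from C8. Two bonds form: C7-C8 joins the methylene end to the substituted alkyne carbon, and N1-C3 joins the acylated nitrogen to the alkyne carbon with the hydrogen. C7-N5 drops to a single bond, and C8-C3 goes from a triple to a double bond. Both formal charges are gone in the product. It has a five-membered ring of N1, N5, C7, C8 and C3, with the two nitrogens side by side and a carbon-carbon double bond between C3 and C8. As its zero a barrier has the separated molecules; the structures are the gas-phase ones throughout, and a solvent model is laid on them in single-point calculations; one level serves throughout, B3LYP-D3(BJ)/def2-SVP, and the energies are electronic. The barrier of this step is 6.8 kcal/mol in the gas phase, 10.4 kcal/mol in a conductor-like polarizable continuum model of acetonitrile: the change of medium shifts the barrier by +3.6 kcal/mol. Among the steps counted for the class, 187 in all, eight of ten shifts lie from +1.7 kcal/mol to +5.7 kcal/mol, around a median of +3.1 kcal/mol; this step, itself counted, lies within that span. As for a further step of this class, the barrier in the conductor-like model of acetonitrile is estimated as the one in the gas phase plus 3.1 kcal/mol; that estimate has a margin of 2.6 kcal/mol (so far does the span reach from its median); such a margin leaves the continuum model's own error aside; with 2.6 kcal/mol of margin on 3.1 kcal/mol, eight cases of ten share the sign of the shift, while its size runs from +1.7 kcal/mol to +5.7 kcal/mol. Carried out on this step, the rule gives 6.8 kcal/mol plus 3.1 kcal/mol, that is 9.9 kcal/mol, beside 10.4 kcal/mol computed in the conductor-like model of acetonitrile; the gap, 0.5 kcal/mol, lies inside the margin; without the 3.1 kcal/mol of the rule the gap is 3.6 kcal/mol.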